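I start at the reactant end. Two molecules are in front of me: `C[CH:9]=[O:4]` and `C[CH:7]([NH2:8])[CH2:3]N`. In the first, C9 carries a double bond to O4. In the second, C7 carries N8, N8 carries H8, and C7 is bonded to C3, a methylene carbon with an amino group of its own. The full change is drawn as `C[CH:9]=[O:4].C[CH:7]([NH2:8])[CH2:3]N>>[H]/[N:8]=[CH:7]\C.C[CH:9]([OH:4])[CH2:3]N`.

I read the drawing bond by bond. C9-C3 forms. O4-H8 forms. C3-C7 breaks. H8-N8 breaks. C7-N8 rises to a double bond. C9-O4 drops to a single bond. Two transfers, then. C3 passes from C7 to C9. H8 passes from N8 to O4. I keep them apart in my head: one moves a carbon, the other a hydrogen. On the product side, C7 and N8 stand in an imine, and C9 carries C3 and a hydroxyl group.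

Now I walk round the reacting atoms: C9, O4, H8, N8, C7, C3, and back to C9. That makes a ring of six atoms at the transition state.

I write down what is open. How high is the transition state? Where does it lie along the path? Do the bonds change together, or one after the other? Three questions. I follow the atoms.

Two conventions come now. Unless something else is named, an energy here is an electronic energy at B3LYP-D3(BJ)/def2-SVP in the gas phase, and a barrier is counted from the complex of the two partners. Also, the bond orders are of Wiberg's kind, in the IAO basis.

I watch the four bonds of the ring: C9-C3 and O4-H8 forming, C3-C7 and H8-N8 breaking. I take their places at one point on the climb. 26% into the stretch of the path in which the bonds change, the electronic energy at B3LYP-D3(BJ)/def2-SVP in the gas phase stands at 48.0 kcal/mol above the complex of the two partners; C9-C3 is 2.44 Å long (bond order 0.10), O4-H8 is 1.73 Å long (0.08), C3-C7 is 2.09 Å long (0.69), H8-N8 is 1.03 Å long (0.83).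

Next I go to the top of the path and ask for its height. The calculation finds a barrier of 63.2 kcal/mol in electronic energy above the complex of the two partners at B3LYP-D3(BJ)/def2-SVP in the gas phase. Right beside it stands a barrier of 70.5 kcal/mol in electronic energy above the complex of the two partners at ωB97M-V/def2-TZVP//B3LYP-D3(BJ)/def2-SVP in the gas phase.

Where does that saddle lie? The transition state comes at 50% of the stretch of the path in which the bonds change. And by the bonds themselves? Judged by how far the bond changes have come, the transition state is central.

I stay at the saddle and compare the bonds. Which of the two carbon-carbon bonds has moved on further? At the transition state, C9-C3 is less advanced than C3-C7. And the two bonds to H8? At the transition state, H8-N8 and O4-H8 are about equally far along.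

Now the sequence along the whole path. Is there a pause in it? Along the path the bonds change in one stage. Which goes ahead, the breaking of C3-C7 or the transfer of H8? Along the path H8-N8 lags behind C3-C7. Along the path C3-C7 changes before O4-H8. And the two bonds to H8 among themselves? Along the path H8-N8 and O4-H8 change together. I want the places on the path for the two breaking bonds. C3-C7 reaches half of its change at 39% of the stretch of the path in which the bonds change. H8-N8 reaches half of its change at 61% of that stretch.

I go past the saddle and check the same four bonds once more. 100% into the stretch of the path in which the bonds change, the electronic energy at B3LYP-D3(BJ)/def2-SVP in the gas phase stands at 15.1 kcal/mol above the complex of the two partners; C9-C3 is 1.60 Å long (bond order 0.95), O4-H8 is 0.98 Å long (0.72), C3-C7 is 2.77 Å long (0.01), H8-N8 is 1.66 Å long (0.16). The point at 100% of that stretch is not the path's end: its energy stands 13.5 kcal/mol above the minimum at the product end of the path. For the whole step I get a reaction energy in electronic energy between the minima at the two ends of the path at B3LYP-D3(BJ)/def2-SVP in the gas phase that comes to 1.6 kcal/mol.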